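I start with the ring of atoms in which the bonds change. I trace it through `CC(C)(C)[C:8]([N:1](C)[CH2:3][CH:7]=[CH2:4])=[CH2:2]`: N1, C3, C7, C4, then across a gap to C2, then C8, and back to N1. Six atoms. At the saddle point these reacting atoms form a ring of six, and its shape is a boat.

Now I go bond by bond. C2-C4 forms. That joins the methylene end of the enamine to the methylene end of the allyl group. N1-C3 breaks, and the allyl group leaves nitrogen. C8-N1 rises to a double bond. C3-C7 rises to a double bond. C2-C8 drops to a single bond. C7-C4 drops to a single bond. One bond forms, one breaks, four change their order. I write down what is left: `CC(C)(C)/[C:8](=[N:1]/C)[CH2:2][CH2:4][CH:7]=[CH2:3]`. An imine, with the tert-butyl group still on C8, a methyl group still on N1, and a butenyl chain whose vinyl end is now C7 and C3. I commit to that.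

Next I need a convention for the energies. For everything below, the level is B3LYP-D3(BJ)/def2-SVP in the gas phase and the energies are given in electronic energy, unless something else is named; a barrier is counted from the reactant at its lowest located minimum. The saddle point and the minima on both sides were optimised there; the other levels are single points on those structures.

What do I want to know? How high is the barrier? How does the number differ when the level is exchanged? Which way does each exchange go, and by how much?

Shifts before barriers. I keep the functional and take the other basis set: in electronic energy in the gas phase, the change from B3LYP-D3(BJ)/def2-SVP to B3LYP-D3(BJ)/def2-TZVP//B3LYP-D3(BJ)/def2-SVP lowers the barrier, counted from the reactant at its lowest located minimum, by 2.5 kcal/mol. On to the next family, first basis set: in electronic energy in the gas phase, the change from B3LYP-D3(BJ)/def2-SVP to M06-2X/6-31G(d)//B3LYP-D3(BJ)/def2-SVP raises the barrier, counted from the reactant at its lowest located minimum, by 5.0 kcal/mol. Same family, second basis set: in electronic energy in the gas phase, the change from B3LYP-D3(BJ)/def2-SVP to M06-2X/6-311+G(d,p)//B3LYP-D3(BJ)/def2-SVP raises the barrier, counted from the reactant at its lowest located minimum, by 4.8 kcal/mol. Then the third family, again with its first basis set: in electronic energy in the gas phase, the change from B3LYP-D3(BJ)/def2-SVP to ωB97X-D/def2-SVP//B3LYP-D3(BJ)/def2-SVP raises the barrier, counted from the reactant at its lowest located minimum, by 8.7 kcal/mol. And its second: in electronic energy in the gas phase, the change from B3LYP-D3(BJ)/def2-SVP to ωB97X-D/def2-TZVP//B3LYP-D3(BJ)/def2-SVP raises the barrier, counted from the reactant at its lowest located minimum, by 5.9 kcal/mol.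

Now the barriers themselves: keeping the structures of the saddle point and of the minima on both sides as B3LYP-D3(BJ)/def2-SVP gave them, the barrier in electronic energy above the reactant at its lowest located minimum in the gas phase is 38.0 kcal/mol at B3LYP-D3(BJ)/def2-SVP, 35.5 kcal/mol at B3LYP-D3(BJ)/def2-TZVP, 42.8 kcal/mol at M06-2X/6-311+G(d,p), 43.0 kcal/mol at M06-2X/6-31G(d), 46.7 kcal/mol at ωB97X-D/def2-SVP and 43.9 kcal/mol at ωB97X-D/def2-TZVP.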